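The methyl member: `C/[CH:8]=[CH:4]/[CH:2]=[CH2:1].N#C/[CH:6]=[CH:7]\C#N>>C[C@@H:8]1[CH:4]=[CH:2][CH2:1][C@@H:6](C#N)[C@H:7]1C#N`. The 2-thienyl member: `c1csc(/[CH:8]=[CH:4]/[CH:2]=[CH2:1])c1.N#C/[CH:6]=[CH:7]\C#N>>N#C[C@H:6]1[CH2:1][CH:2]=[CH:4][C@H:8](c2cccs2)[C@H:7]1C#N`.

Taken from left to right as drawn, the one reaction is a Diels-Alder reaction and so is the other.

Both members share one partner on the left-hand side, an alkene whose carbons C6 and C7 each carry a cyano group, and both share the chain of four carbons C1, C2, C4 and C8 in the other partner, with C1 as a methylene end. Each left-hand side holds two separate molecules, the substituted diene and this alkene. Each right-hand side holds a single molecule with a ring of six carbons, running C1, C2, C4, C8, C7, C6 and back to C1.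

The bond changes are the same in both members. The right-hand side has two bonds that the left-hand side does not have: C1-C6 and C8-C7 are new bonds joining the two partners. Of the double bonds on the left-hand side, C1-C2 drops to a single bond, C4-C8 drops to a single bond, and C6-C7 drops to a single bond. C2-C4, a single bond on the left-hand side, rises to a double bond.

The one group that is changed is the group on C8: a methyl group in the methyl member and a 2-thienyl group, a five-membered ring holding sulfur, in the 2-thienyl member. On the left-hand side this group stands at the end of the diene chain, on C8. On the right-hand side it stands on the ring atom C8, which is bonded to C4 and C7. On both sides it sits directly on an atom whose bonds change.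

Right-hand side less left-hand side, taken between the separate, relaxed molecules of the two sides: that is either member's reaction energy; only the level changes; the reaction energies stay electronic and in the gas phase; two reaction energies within 1.0 kcal/mol of each other are too close to call; otherwise the more negative one is named as the lower; at neither level is a structure relaxed again: reactants and products stand as optimised at B3LYP-D3(BJ)/def2-SVP. At M06-2X/def2-TZVP the reaction energy of the methyl member is -46.2 kcal/mol and that of the 2-thienyl member -41.7 kcal/mol; the methyl member's reaction energy is the lower of the two, by 4.5 kcal/mol. At ωB97M-V/def2-TZVP, -48.5 kcal/mol is computed as the reaction energy of the methyl member, -45.4 kcal/mol as that of the 2-thienyl member; the difference comes to 3.1 kcal/mol, and the lower value belongs to the methyl member. Run the 2-thienyl member's reaction forwards and the methyl member's backwards, on paper: the energy of that exchange is the 2-thienyl member's reaction energy less the methyl member's. The methyl member's reaction energy shifts by -2.3 kcal/mol between M06-2X/def2-TZVP and ωB97M-V/def2-TZVP; the 2-thienyl member's shifts by -3.7 kcal/mol; that takes the difference from +4.5 kcal/mol to +3.1 kcal/mol: a change of 1.4 kcal/mol. In this class, where 3,579 pairs of 3,823 reactions are counted, the median sizes are 2.6 kcal/mol for the shift of a reaction energy and 0.2 kcal/mol for the change of a difference; in eight pairs out of ten the change stays at 0.4 kcal/mol or less; of 2,149 pairs with a lower member at M06-2X/def2-TZVP, that member is still the lower at ωB97M-V/def2-TZVP in 2,058, the other one in none, and the call is too close in 91; that count includes this pair. For a pair of the class that was not counted, the difference at ωB97M-V/def2-TZVP can be put equal to the one at M06-2X/def2-TZVP, a rule that is off by 0.4 kcal/mol or less eight times out of ten; of the 2,149 ranked pairs the ranking survives in 2,058; for a single reaction energy the median shift is 2.6 kcal/mol, two times the difference's 0.2 kcal/mol or more; agreement between the two settings is counted; the accuracy of either level is a separate matter. In this pair the difference changes by 1.4 kcal/mol, outside the rule's 0.4 kcal/mol; the methyl member stays the lower member, at M06-2X/def2-TZVP and at ωB97M-V/def2-TZVP.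

How often such an estimate holds was counted on some computed cases of the class; for further cases it may hold less often.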